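`CC(=O)Oc1cccc([C:2]#[N+:7][S-:5])c1.CO[CH:9]=[CH2:8]>>CO[C@H:9]1[S:5][N:7]=[C:2](c2cccc(OC(C)=O)c2)[CH2:8]1`

`CC(=O)Oc1cccc([C:2]#[N+:7][S-:5])c1.C[CH:9]=[CH2:8]>>CC(=O)Oc1cccc([C:2]2=[N:7][S:5][C@H:9](C)[CH2:8]2)c1`

The two reactions shown share their class: either one, taken from left to right as drawn, is a 1,3-dipolar cycloaddition of a nitrile sulfide to an alkene.

The single change between the two reactions is the group on C9: a methoxy group, bound through its oxygen, in the methoxy member, and a methyl group in the methyl member. On the left-hand side of each reaction stand two molecules. One is the nitrile sulfide, common to both members: C2 is triple-bonded to N7, N7 is singly bonded to S5, with a formal positive charge on N7 and a formal negative charge on S5, and C2 carries a benzene ring with an acetate ester group in the meta position. The other is the alkene, with its double bond C8-C9 between a methylene end, C8, and C9, which bears the varied group. On the right-hand side of each reaction stands one molecule, with a five-membered ring of three carbons, one nitrogen and one sulfur. Two bonds are new there: C2-C8 forms between the nitrile carbon and the methylene end, and S5-C9 forms between the sulfur and the substituted alkene carbon. C8-C9 drops to a single bond, C2-N7 is drawn as a double bond in place of a triple bond, and the formal charges on N7 and S5 are gone. No bond between labelled atoms is lost outright. The varied group sits on C9 on both sides: directly on an atom whose bonds change, an alkene carbon on the left-hand side and, on the right-hand side, a ring carbon bonded to S5 and C8.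

A reaction energy is, for both members, the difference between the separate, relaxed molecules of the two sides, left-hand side subtracted from right-hand side; lower means more negative or less positive, and a lower member is named only where the two differ by more than 1.0 kcal/mol; the level B3LYP-D3(BJ)/def2-SVP and the gas phase are common to the four reaction energies; reactants and products keep the structures optimised at B3LYP-D3(BJ)/def2-SVP, where their harmonic frequencies are computed as well; free energy is meant at 298.15 K, with each molecule as an ideal gas at 1 atm; two molecules end as one in both reactions: translation and rotation are given up for vibration, a loss of entropy that the free energy counts and the electronic energy does not.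

The reaction energies in electronic energy are -43.5 kcal/mol (the methoxy member) and -46.2 kcal/mol (the methyl member): the methyl member is lower in reaction energy by 2.7 kcal/mol.

The methoxy member's reaction energy in free energy amounts to -26.3 kcal/mol, the methyl member's to -28.0 kcal/mol; the methyl member's reaction energy is the lower of the two, by 1.7 kcal/mol.

Subtracting the methoxy member's reaction energy from the methyl member's gives the energy of a formal exchange: the methyl member's reaction forwards, the methoxy member's backwards.

As the kind of energy changes, the methoxy member's reaction energy shifts by +17.2 kcal/mol, the methyl member's by +18.2 kcal/mol; the difference between the two changes by 1.0 kcal/mol, from -2.7 kcal/mol to -1.7 kcal/mol.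

For this class the count runs over 1,131 pairs, which draw on 621 reactions: one reaction energy shifts by 17.4 kcal/mol and a pair's difference by 0.7 kcal/mol (median sizes); in eight pairs out of ten the difference changes by 1.4 kcal/mol at most; a lower member can be named in electronic energy in 879 pairs: in free energy the same member is lower in 802, the other in none, and the call is too close in 77; that count includes this pair.

If a further pair from the class is to be judged, take the difference in free energy to be its value in electronic energy: within 1.4 kcal/mol of that value eight times out of ten; the ranking is kept in 802 of 879 ranked pairs; the 0.7 kcal/mol of a difference compares with 17.4 kcal/mol for a reaction energy on its own: at least double; the counts compare one setting with the other and give no verdict on the harmonic treatment.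

In this pair the difference changes by 1.0 kcal/mol, within the rule's 1.4 kcal/mol; and the methyl member keeps the lower reaction energy from electronic energy to free energy.

How often such an estimate holds was counted on some computed cases of the class; for further cases it may hold less often.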